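`C1(=O)NC(C)=C(/[C:6](=[CH:5]\CC)[O:8][CH2:3][CH:9]=[CH2:1])[C@@H](c2ccsc2)N1`

The forecaster's first thought went to the ring on C6 in this reactant and product: `C1(=O)NC(C)=C(/[C:6](=[CH:5]\CC)[O:8][CH2:3][CH:9]=[CH2:1])[C@@H](c2ccsc2)N1>>O=C1N[C@@H](C([C:6]([C@@H:5](CC)[CH2:1][CH:9]=[CH2:3])=[O:8])=C(C)N1)c1ccsc1`. In kind, the step is a Claisen rearrangement of an allyl enol ether. What has to be known? Three things: the height of the barrier, and the lengths of C3-O8 and C1-C5 at the transition state.

Start with the barrier. The forecaster reasoned that the ring on C6 should bring it below that of the unsubstituted parent. It reasoned that this substituent should stabilize the polarized fragment that develops as C3-O8 breaks. The product ketone should also benefit from conjugation with the push-pull enamine. Electron donation from the ring nitrogen through the alkene into the developing carbonyl should help further. The ethyl group on C5 was thought to be mildly favourable or neutral overall. Twisting of the ring might cancel part of the conjugation gain. The forecaster concluded that a net lowering should remain.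

And the geometry? The forecaster reasoned that the stabilization at C6 should push the transition state toward more carbon-oxygen cleavage than in the parent. C3-O8 should be substantially stretched. The forecaster expected C1-C5 to stay long, slightly shortened by the more electron-rich terminus.

Now the calculation. Behind both geometries and energies stands the neural network potential OrbMol v2. Gas-phase electronic energy is meant, counted from the starting minimum.

How much energy separates the two sides of the step? The reaction carries a -20.7 kcal/mol reaction energy between the two end minima. And how high is the climb? This step has a 32.1 kcal/mol barrier. The blind forecast of 25.0 kcal/mol for the barrier was 7.1 kcal/mol too low. The path was followed from one starting conformer.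

What must be checked next is the state of the bonds at the saddle point. C6-C5 is drawn double in the reactant and single in the product, and O8-C6 is drawn the other way round. C1-C9 is drawn double in the reactant, and C9-C3 is drawn double in the product. Bond orders are Wiberg's, from GFN2-xTB. The enol side shows C6-C5 with a bond order of 1.41 at the saddle point and O8-C6 with a bond order of 1.30. The allyl side shows C9-C3 with a bond order of 1.34 and C1-C9 with a bond order of 1.53.

What of the bond that breaks? The saddle point has C3-O8 with a bond order of 0.51. Its lengths come out as C3-O8 measuring 1.42 Å at the reactant end of the path and C3-O8 measuring 1.82 Å at the saddle point. The guess of 2.00 Å for C3-O8 ended up 0.18 Å too long.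

That leaves the bond that forms. The optimised saddle point has C1-C5 with a bond order of 0.36. The computed lengths come out as C1-C5 measuring 1.54 Å at the path's end and C1-C5 measuring 2.17 Å in the transition state. The forecast of 2.30 Å for C1-C5 turned out 0.13 Å too long. The potential stands in for ωB97M-V with def2-TZVPD. To match DFT on steps of this kind, the energy of the saddle point was lowered by three tenths of a kcal/mol.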